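Two bonds have to be made in `CC(C)[C:6]#[N+:3][CH2-:5].C1CC[C:9](=[O:1])C1>>CC(C)[C:6]1=[N:3][CH2:5][O:1][C:9]12CCCC2`: C6-C9 and C5-O1. None is drawn as breaking outright, C6-N3 drops to a double bond, and C9-O1 drops to a single bond. The new ring of the drawn product has five members and shares one atom with the carbocycle of the ketone.

The step drawn here, read from left to right, is a 1,3-dipolar cycloaddition of a nitrile ylide to a carbonyl group.

How high is the saddle point on the way there, and how far does that height hang on the way it is counted? Does the kind of energy change it, does the level of theory, does the medium? Energies are given in electronic energy at ωB97M-V/def2-TZVP//B3LYP-D3(BJ)/def2-SVP in the gas phase and a barrier is counted from the separated molecules, unless something else is named. On that convention, the calculation arrives at a 4.9 kcal/mol barrier at ωB97M-V/def2-TZVP//B3LYP-D3(BJ)/def2-SVP in the gas phase, in electronic energy, above the separated molecules.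

What happens when the bare electronic energy gives way to other kinds? Zero-point vibration is the first thing to bring in, and the saddle point then stands at a 6.7 kcal/mol barrier at ωB97M-V/def2-TZVP//B3LYP-D3(BJ)/def2-SVP in the gas phase, in electronic energy with zero-point energy, above the separated molecules. Enthalpy comes next, as a 6.1 kcal/mol barrier at ωB97M-V/def2-TZVP//B3LYP-D3(BJ)/def2-SVP in the gas phase, in enthalpy, above the separated molecules. Free energy brings a 19.4 kcal/mol barrier at ωB97M-V/def2-TZVP//B3LYP-D3(BJ)/def2-SVP in the gas phase, in free energy (harmonic, 1 atm), above the separated molecules. A separate treatment of the low modes leads to a 19.9 kcal/mol barrier at ωB97M-V/def2-TZVP//B3LYP-D3(BJ)/def2-SVP in the gas phase, in free energy (low modes after Grimme, 1 atm), above the separated molecules.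

One choice remains open for a free energy. The standard state names the reference to which a free energy is tied: a fixed concentration for a dissolved species, a fixed pressure for a gas. The change of reference produces a 17.6 kcal/mol barrier at ωB97M-V/def2-TZVP//B3LYP-D3(BJ)/def2-SVP in the gas phase, in free energy (harmonic, 1 M), above the separated molecules. The same change on the treated low modes produces an 18.0 kcal/mol barrier at ωB97M-V/def2-TZVP//B3LYP-D3(BJ)/def2-SVP in the gas phase, in free energy (low modes after Grimme, 1 M), above the separated molecules. The barrier, counted from the separated molecules, rises by 13.1 kcal/mol when free energy (low modes after Grimme, 1 M) takes the place of electronic energy at B3LYP-D3(BJ)/def2-SVP in the gas phase.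

And if the geometries stay while the level of theory changes? The barrier in electronic energy above the separated molecules in the gas phase, always with the saddle point and the minima on both sides as optimised at B3LYP-D3(BJ)/def2-SVP, comes to 3.3 kcal/mol at B3LYP-D3(BJ)/def2-SVP, 10.2 kcal/mol at B3LYP/6-31G(d), 5.3 kcal/mol at B3LYP-D3(BJ)/def2-TZVP, 6.0 kcal/mol at M06-2X/def2-TZVP and 4.9 kcal/mol at ωB97M-V/def2-TZVP. Taken one at a time against the level of the geometries, from B3LYP-D3(BJ)/def2-SVP to B3LYP/6-31G(d)//B3LYP-D3(BJ)/def2-SVP the barrier, counted from the separated molecules, rises by 6.9 kcal/mol; both barriers are in electronic energy in the gas phase. Likewise, from B3LYP-D3(BJ)/def2-SVP to B3LYP-D3(BJ)/def2-TZVP//B3LYP-D3(BJ)/def2-SVP the barrier, counted from the separated molecules, rises by 2.0 kcal/mol; both barriers are in electronic energy in the gas phase. And from B3LYP-D3(BJ)/def2-SVP to M06-2X/def2-TZVP//B3LYP-D3(BJ)/def2-SVP the barrier, counted from the separated molecules, rises by 2.7 kcal/mol; both barriers are in electronic energy in the gas phase.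

Does a surrounding continuum move the barrier? In one treatment, the barrier, counted from the separated molecules, moves by 0.7 kcal/mol on the way from the gas phase into a conductor-like polarizable continuum model of acetonitrile, at B3LYP-D3(BJ)/def2-SVP, in electronic energy: the two values count as about the same. In a second, the barrier, counted from the separated molecules, rises by 2.5 kcal/mol on the way from the gas phase into the SMD (solvation model based on density) continuum model of acetonitrile, at B3LYP-D3(BJ)/def2-SVP, in electronic energy. In a third, the barrier, counted from the separated molecules, moves by 0.4 kcal/mol on the way from the gas phase into a conductor-like polarizable continuum model of toluene, at B3LYP-D3(BJ)/def2-SVP, in electronic energy: the two values count as about the same. In a fourth, the barrier, counted from the separated molecules, rises by 2.4 kcal/mol on the way from the gas phase into the SMD (solvation model based on density) continuum model of toluene, at B3LYP-D3(BJ)/def2-SVP, in electronic energy.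

Where does the step lead? The path has a -43.8 kcal/mol reaction energy at B3LYP-D3(BJ)/def2-SVP in the gas phase, in electronic energy, between the minima at the two ends of the path. The step shows a -52.0 kcal/mol reaction energy at ωB97M-V/def2-TZVP//B3LYP-D3(BJ)/def2-SVP in the gas phase, in electronic energy, between the minima at the two ends of the path.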